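`Fc1ccccc1[C:5]#[N+:8][S-:4].c1csc([CH:3]=[CH2:2])n1>>Fc1ccccc1[C:5]1=[N:8][S:4][C@H:3](c2nccs2)[CH2:2]1`

`Fc1ccccc1[C:5]#[N+:8][S-:4].C[CH:3]=[CH2:2]>>C[C@H:3]1[S:4][N:8]=[C:5](c2ccccc2F)[CH2:2]1`

The two reactions shown share their class: either one, taken from left to right as drawn, is a 1,3-dipolar cycloaddition of a nitrile sulfide to an alkene.

One group is changed between the two reactions: the thiazol-2-yl member has a thiazol-2-yl group on C3, attached through the ring carbon between the ring nitrogen and the ring sulfur, and the methyl member has a methyl group on C3. The left-hand side of each reaction holds two molecules. One of them is common to both members: a nitrile sulfide with a fluorophenyl ring on C5, its fluorine ortho to C5. Its chain runs from C5 through N8 to S4, with a triple bond between C5 and N8, a formal positive charge on N8 and a formal negative charge on S4. The other molecule is an alkene with a double bond between C2 and C3, where C2 is a methylene end. The right-hand side holds one molecule, a five-membered ring of C5, N8, S4, C3 and C2 that carries no formal charges. Two bonds form, C5-C2 and S4-C3. C2-C3 drops to a single bond, and C5-N8 drops to a double bond. No bond is broken outright. The changed group stands directly on C3, an atom whose bonds change, on both sides: on the left-hand side C3 is an alkene carbon, and on the right-hand side it is the ring carbon bonded to S4 and C2.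

Which member has the lower, that is the more negative, reaction energy is said only for differences above 1.0 kcal/mol; reactants and products keep their gas-phase structures, and the solvent model is applied to these in a single-point calculation; only the medium changes; the reaction energies stay electronic and at B3LYP-D3(BJ)/def2-SVP; for both members the reaction energy is taken between the separate, relaxed molecules of the two sides, right-hand side less left-hand side.

In the gas phase the thiazol-2-yl member shows a reaction energy of -43.1 kcal/mol, the methyl member one of -45.8 kcal/mol; the two differ by 2.7 kcal/mol, with the methyl member the lower.

The thiazol-2-yl member's reaction energy in a conductor-like polarizable continuum model of toluene amounts to -41.9 kcal/mol, the methyl member's to -44.9 kcal/mol; the two differ by 3.0 kcal/mol, with the methyl member the lower.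

Run the methyl member's reaction forwards and the thiazol-2-yl member's backwards, on paper: the energy of that exchange is the methyl member's reaction energy less the thiazol-2-yl member's.

The step from the gas phase to the conductor-like model of toluene changes the reaction energy of the thiazol-2-yl member by +1.2 kcal/mol and that of the methyl member by +0.9 kcal/mol; that takes the difference from -2.7 kcal/mol to -3.0 kcal/mol: a change of 0.3 kcal/mol.

The count for this class covers 1,131 pairs built from 621 reactions: a reaction energy shifts by 1.4 kcal/mol in the median, a difference by 0.4 kcal/mol (sizes only); eight in ten differences change by 0.8 kcal/mol at most; of 879 pairs with a lower member in the gas phase, that member is still the lower in the conductor-like model of toluene in 854, the other one in 1, and the call is too close in 24; this pair is part of that count.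

Given a further pair from this class, no correction is applied: the difference in the gas phase is taken over in the conductor-like model of toluene, and eight times out of ten that misses by 0.8 kcal/mol or less; the lower member stays the lower in 854 of 879 pairs that can be ranked; single reaction energies are shifted at least twice as much, 1.4 kcal/mol against 0.4 kcal/mol in the median; agreement between the two settings is counted; the accuracy of the continuum model is a separate matter.

For this pair the rule is off by 0.3 kcal/mol, a miss within the 0.8 kcal/mol that covers eight pairs in ten; the ranking is the same both times: the methyl member lies lower in the gas phase and in the conductor-like model of toluene.

How often such an estimate holds was counted on some computed cases of the class; for further cases it may hold less often.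

The gas-phase reaction energies are better taken from ωB97M-V/def2-TZVP, which on the same geometries gives -51.1 kcal/mol for the thiazol-2-yl member and -53.3 kcal/mol for the methyl member.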